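`C[C:6](O)=[O:2].C[C:8](C)=[CH2:4]`

Start with the two drawings. In both reactions the acid partner is `C[C:6](=[O:2])O`, and its carbonyl group, C6 and O2, meets the double bond of an alkene, C8 and C4. C4 is a plain methylene end. C8 carries a methyl group in both members and one further group, and that group is the single thing that changes: a second methyl in `[CH2:4]=[C:8](C)C`, an amino group in `C=C(C)N`. The varied group therefore sits directly on an atom that gains a bond. C6 bears a methyl group and a hydroxyl group throughout.

The bookkeeping reads the same for both members. C6-C8 forms and O2-C4 forms, which closes a ring of four atoms. C8-C4 drops to a single bond, and C6-O2 drops to a single bond. The methyl member written out is `C[C:6](O)=[O:2].C[C:8](C)=[CH2:4]>>C[C@@:6]1(O)[O:2][CH2:4][C:8]1(C)C`, and its product is `CC1(C)CO[C@@]1(C)O`; the amino member gives `CC1(N)COC1(C)O`.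

What would one make of the swap with only the drawings in hand? The forecaster reasoned that a four-centre addition of this kind should be difficult for a plain alkene and a plain carbonyl group. It reasoned that the nitrogen lone pair would feed into the double bond, and that the carbonyl carbon would then engage the alkene with greater ease. The forecaster thought that charge building up at the saddle point could be spread onto nitrogen through C8. It expected the amino hydrogens to make a helpful contact with the oxygens of the acid. The forecaster conceded that the orientation should be a poor polarity match for the nitrogen-bearing carbon, but it judged that the other effects would outweigh this. The amino member was therefore expected to have the clearly lower barrier.

Now the energies, with the convention stated once: what follows is electronic energy at B3LYP-D3/TZVP in the gas phase wherever nothing else is named, with each barrier counted from the separate reactants, each as the data set optimised it on its own. The energies are the RGD1 data set's own, at B3LYP-D3/TZVP; the set assigned each saddle point to its reaction with a trained classifier and reports no path followed from any of them at a DFT level; bond orders and charges are ours, at B3LYP-D3(BJ)/def2-SVP on the data set's geometries.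

For the pair the calculation gives this result: the barrier in electronic energy at B3LYP-D3/TZVP in the gas phase (above the separate reactants, each as the data set optimised it on its own) of the amino member lies 4.8 kcal/mol above that of the methyl member. On the ranking of the two barriers: the blind forecast that the amino member would have the lower barrier does not hold: the barrier in electronic energy at B3LYP-D3/TZVP in the gas phase (above the separate reactants, each as the data set optimised it on its own) for the amino member, 64.5 kcal/mol, is higher than that for the methyl member, 59.7 kcal/mol. On the size of the gap: the blind forecast of 6.0 kcal/mol for the gap by which the amino member would lie below the other, both barriers taken in electronic energy at B3LYP-D3/TZVP in the gas phase (above the separate reactants, each as the data set optimised it on its own), came out 10.8 kcal/mol too large.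

Next comes the saddle point of each member, where the reacting atoms form a ring of four. For reading it, bond orders are Wiberg bond orders in the IAO basis, at B3LYP-D3(BJ)/def2-SVP on the data set's geometries. The varied group stands on C8. The bond to ask about is C6-C8, then O2-C4 on the other side of the ring. According to the calculation, the two members are about the same in the C6-C8 distance, the O2-C4 distance, the share of its change in bond order that C6-C8 has made and the share of its change in bond order that O2-C4 has made, all at the transition state. On where the saddle point stands between the two sides, the transition state is central in both members.

That leaves the product side, and there the calculation finds that the reaction energy in electronic energy at B3LYP-D3/TZVP in the gas phase (between the molecules of the two sides, each as the data set optimised it on its own) for the methyl member, 10.9 kcal/mol, is lower than that for the amino member, 15.9 kcal/mol.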